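`O=C1C=CC(=O)[CH:1]=[C:6]1F.C[C:2](=[O:9])[O:10][OH:4]`

The double bond between C1 and C6 in the quinone `O=C1C=CC(=O)[CH:1]=[C:6]1F` has a fluorine atom on C6 and a hydrogen atom on C1, and each of these two carbons is also bonded to a ring carbonyl carbon. The ring has six members, with two carbonyl groups and a second ring double bond between two unlabelled carbons that each bear hydrogen. The partner is the peroxy acid `C[C:2](=[O:9])[O:10][OH:4]`. Its C2 bears a methyl group, the carbonyl oxygen O9 and the oxygen O10; O10 is bonded to O4, and O4 carries H4. The reaction as drawn is `O=C1C=CC(=O)[CH:1]=[C:6]1F.C[C:2](=[O:9])[O:10][OH:4]>>O=C1C=CC(=O)[C@H:1]2[C@:6]1(F)[O:4]2.C[C:2]([OH:9])=[O:10]`. Reading across the arrow, O4 ends up between C1 and C6, and a three-membered ring of C1, C6 and O4 closes on the quinone ring, fused to it along C6-C1. The new bonds C6-O4 and C1-O4 go to the same oxygen, and C6-C1 drops to a single bond. The product therefore holds an epoxide whose carbon C6 bears fluorine and whose carbon C1 bears hydrogen. O4 arrives bare of its hydrogen: the O4-H4 bond breaks, and the H4-O9 bond forms. H4 thus passes between two oxygens linked through O10 and C2. The O4-O10 bond breaks as well, so the peroxy acid hands over O4 and keeps O9 and O10 on C2. On that side, C2-O9 drops to a single bond and O10-C2 rises to a double bond: the former carbonyl oxygen now carries H4, the oxygen once bonded to O4 is the new carbonyl oxygen, and the coproduct is acetic acid. Three bonds form and two break, while the two ring carbonyl groups, the fluorine atom and the second ring double bond stand unchanged as drawn. What remains is the height of the saddle point of this step.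

Each number in a solvent rests on single points at the gas-phase geometries, in electronic energy at B3LYP-D3(BJ)/def2-SVP, and is set against the gas phase; the barrier is counted from the complex of the two partners; up to 0.5 kcal/mol counts as about the same. For this step the calculation gives a barrier of 28.0 kcal/mol in the gas phase. For acetonitrile, the conductor-like model lowers the barrier by 1.8 kcal/mol; SMD lowers it by 1.7 kcal/mol. For toluene, the conductor-like model lowers the barrier by 0.9 kcal/mol; SMD lowers it by 0.9 kcal/mol. Acetonitrile leaves the barrier 0.9 kcal/mol below where toluene leaves it, both in the conductor-like model. By charge is meant the IAO charge. As drawn, the named atoms are C1 and C6 of the ring, the oxygens O4, O9 and O10, the carbon C2 and the hydrogen H4; at them C6-O4, C1-O4 and H4-O9 form, O4-H4 and O4-O10 break, C6-C1 and C2-O9 drop to single bonds, and O10-C2 rises to a double bond. The named atoms bear 0.32 e more charge, whatever its sign, at the transition state than at the reactant end of the path. In every 100 steps computed alike whose named atoms bear over 0.10 e more charge, signs aside, at the transition state, acetonitrile in the conductor-like model lowers the barrier in 73, raises it in 7 and leaves it about the same in 20: this step belongs to the 73 with the lower barrier; in SMD acetonitrile lowers this step's barrier.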